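Take `N#C[CH:2]=[CH2:1].FC(F)(F)[C:9](=[O:10])[O:7][OH:8]>>N#C[C@H:2]1[CH2:1][O:8]1.FC(F)(F)[C:9]([OH:10])=[O:7]` as drawn: C1-O8, C2-O8 and H8-O10 are the new bonds to make, and O8-H8 and O8-O7 are the bonds to break. Three further bonds change order on the way, and the structures show each of them.

Two partners go in. The alkene `[CH2:1]=[CH:2]C#N` has a two-carbon unit: C1 is the methylene end, and C2 carries one hydrogen and the cyano group. Now the peroxy acid `FC(F)(F)[C:9](=[O:10])[O:7][OH:8]`. Reading along it from the trifluoromethyl group, C9 is the carbon with a double bond to O10 and a single bond to O7, O7 is joined to O8, and O8 carries H8.

O8 is the oxygen that travels. It ends up bonded to both C1 and C2, and to get there it gives up both O7 and H8. Each alkene carbon gets a bond to this same oxygen, so the product `N#C[C@H:2]1[CH2:1][O:8]1` is an epoxide: a three-membered ring of C1, C2 and O8, with the cyano group on C2. C1-C2 drops to a single bond, as drawn in that ring.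

Now the acid end. H8 leaves O8 and goes to O10, the carbonyl oxygen of the same molecule. With H8 on it, O10 is a hydroxyl oxygen, and C9-O10 drops to a single bond. O7, cut loose from O8, becomes the new carbonyl oxygen: O7-C9 rises to a double bond. The carbonyl has swapped oxygens, and the molecule that comes out is the acid `O=C(O)C(F)(F)F`.

All of these changes belong to one reaction step with one saddle point. How high does that saddle point stand above the complex of the two partners?

Energies are electronic, at B3LYP-D3(BJ)/def2-SVP; the barrier is counted from the complex of the two partners; each number in a solvent rests on single points at the gas-phase geometries and is set against the gas phase; 0.5 kcal/mol or less counts as about the same. For this transfer of O8 the calculation gives a barrier of 21.1 kcal/mol in the gas phase. In acetonitrile the conductor-like model lowers the barrier by 3.5 kcal/mol and SMD lowers it by 3.6 kcal/mol. In toluene the conductor-like model lowers the barrier by 1.9 kcal/mol and SMD lowers it by 1.6 kcal/mol. Acetonitrile leaves the barrier 1.6 kcal/mol below where toluene leaves it, both in the conductor-like model. In `[O:7]=[C:9]([OH:10])C(F)(F)F` the trifluoromethyl group stands on C9, as it does in `[O:10]=[C:9]([O:7][OH:8])C(F)(F)F`. By charge is meant the IAO charge. The named atoms are C1 and C2 of the alkene and C9, O10, O7, O8 and H8 of the peroxy acid; at them C1-O8, C2-O8 and H8-O10 form, O8-H8 and O8-O7 break, C1-C2 and C9-O10 drop to single bonds, and O7-C9 rises to a double bond. The named atoms bear about as much charge, whatever its sign, at the transition state as at the reactant end of the path. Of every 100 steps computed alike whose named atoms bear about as much charge, signs aside, at the transition state, acetonitrile in the conductor-like model lowers the barrier in 47, leaves it about the same in 35 and raises it in 18: this step is one of the 47 with the lower barrier; in SMD acetonitrile lowers this step's barrier.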